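Start with the structures. The molecule `C/[N:9]=[N+:4](\C)[N-:5]C(=O)C(F)F` holds a chain of three nitrogens. N9 carries a methyl group, the central N4 carries a methyl group and the formal positive charge, and N5 carries the formal negative charge and a difluoroacetyl group. The partner is a terminal alkyne, `[CH:8]#[C:1]C(F)(F)F` in the trifluoromethyl member and `[CH:8]#[C:1]C` in the methyl member. Its C8 bears a hydrogen, and its C1 bears the group that varies. That group sits directly on an atom that gains a bond: N9-C1 forms, and N5-C8 forms. The products `CN1C(C(F)(F)F)=CN(C(=O)C(F)F)N1C` and `CC1=CN(C(=O)C(F)F)N(C)N1C` each hold a five-membered ring.

What should that group do to the barrier? The forecaster reasoned that N5 would be the nucleophilic end of the nitrogen chain and the alkyne the electrophilic partner. It reasoned that a methyl group would raise the alkyne's orbitals and leave a poor acceptor. The forecaster expected a trifluoromethyl group to lower the empty orbital of the alkyne and to polarize it toward attack at C8. N5 would then bond to C8 in the electronically matched orientation. The forecaster expected the trifluoromethyl member to have the lower barrier, and it guessed a size for the gap.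

Barriers are counted from the separated molecules; unless something else is named they are given in electronic energy, in the gas phase, at ωB97M-V/def2-TZVP//B3LYP-D3(BJ)/def2-SVP. The blind forecast that the trifluoromethyl member would have the lower barrier holds: the barrier in electronic energy above the separated molecules at ωB97M-V/def2-TZVP//B3LYP-D3(BJ)/def2-SVP in the gas phase for the methyl member, 13.9 kcal/mol, is higher than that for the trifluoromethyl member, 7.3 kcal/mol. The calculation finds that the barrier in electronic energy above the separated molecules at ωB97M-V/def2-TZVP//B3LYP-D3(BJ)/def2-SVP in the gas phase of the trifluoromethyl member lies 6.6 kcal/mol below that of the methyl member. As to the size of that gap, the blind forecast of 3.0 kcal/mol for the gap by which the trifluoromethyl member would lie below the other, both barriers taken in electronic energy above the separated molecules at ωB97M-V/def2-TZVP//B3LYP-D3(BJ)/def2-SVP in the gas phase, came out 3.6 kcal/mol too small.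

What do the two transition states look like? The varied group stands on C1. The bond to ask about is N9-C1, and beside it N5-C8. In the optimised structures, N9-C1 at the transition state of the trifluoromethyl member, 2.18 Å, is longer than N5-C8, 2.11 Å. For the methyl member, N5-C8 at the transition state of the methyl member, 2.12 Å, is shorter than N9-C1, 2.17 Å.

How far have these bonds come? The bond orders are of Wiberg's kind, in the IAO basis, at B3LYP-D3(BJ)/def2-SVP. Looking across the ring being closed, the two members are about the same in the N9-C1 distance, the N5-C8 distance, the share of its change in bond order that N9-C1 has made and the share of its change in bond order that N5-C8 has made, all at the transition state. At the transition state of the methyl member, N5-C8 and N9-C1 are about equally far along. Along the reaction path, the transition state is early in both members.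

Where does the step end? Each member ends at its ring, with N5-C8 and N9-C1 in place. The reaction energy in electronic energy between the separate, relaxed molecules of the two sides at ωB97M-V/def2-TZVP//B3LYP-D3(BJ)/def2-SVP in the gas phase for the trifluoromethyl member, -66.8 kcal/mol, is lower than that for the methyl member, -59.0 kcal/mol.

One question remains: what do the barriers come to at the level that gave the geometries? The barrier in electronic energy above the separated molecules at B3LYP-D3(BJ)/def2-SVP in the gas phase for the trifluoromethyl member, 0.7 kcal/mol, is lower than that for the methyl member, 7.6 kcal/mol.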